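A forecaster with only the structures in hand would first ask how well the two molecules should pair. They are drawn as `C[c:1]1[n:8][cH:7][cH:5][n:6][n:3]1.C[C:10](C=O)=[CH2:9]>>C[C@:1]12[N:8]=[CH:7][C@H:5]([N:6]=[N:3]1)[CH2:9][C@@:10]2(C)C=O`. As drawn, from left to right, this step is a Diels-Alder reaction of an azine with an alkene. Partner A is `C[c:1]1[n:8][cH:7][cH:5][n:6][n:3]1`, which bears C1, N3, C5, N6, C7 and N8, and partner B is `[CH2:9]=[C:10](C)C=O`, which bears C9 and C10. The six-membered ring of partner A holds three nitrogen atoms and three carbon atoms: C1 carries a methyl group, while C5 and C7 each carry a hydrogen. In partner B, C10 carries a methyl group and a formyl group, and C9 is a methylene end. Two bonds form, C1-C10 and C5-C9. In the product C1 and C5 are linked by three two-atom bridges, one through N3 and N6, one through N8 and C7, and one through C10 and C9. N3-N6 and N8-C7 are drawn there as double bonds, and C10-C9 as a single bond.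

The forecaster reasoned that the nitrogen-rich ring would be electron-poor. It reasoned that the formyl group would also withdraw electrons from the alkene. It judged that both molecules would be short of electrons and that the electronic match would be poor. It expected the frontier orbitals to lie apart for the same reason. The forecaster concluded that such a mismatch would weigh on the barrier counted from the complex of the two molecules.

The next thing expected was a contrast between the two ends. The forecaster thought that C5-C9 would be the easy bond, since it would join a ring carbon bearing hydrogen to the terminal methylene. It mistook the methylene for the natural nucleophilic end of the alkene, though the formyl group makes that carbon the electrophilic end. The forecaster argued that C1-C10 would be the hard one, since it would join the methyl-bearing ring carbon to the carbon with the methyl and formyl groups. That bond would create two adjacent quaternary centres, and it was expected to lag behind the other. The forecaster pictured a transition state with C5-C9 short and C1-C10 long, and it expected a strong difference between them. The forecaster reasoned that both forming bonds would still be stretched at that point. It thought that the pi system of the ring would be only partly disrupted. The forecaster concluded that the saddle point would be central and that it would not be late.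

Now the geometry of the saddle point. The optimised structure has C5-C9 at 1.93 Å at the transition state. The forecast of 2.15 Å for C5-C9 was 0.22 Å too long. At the methyl-bearing ring carbon, the same structure has C1-C10 at 2.39 Å. The forecast of 2.55 Å for C1-C10 was 0.16 Å too long. The path ends with C5-C9 at 1.56 Å at the product end of the path and C1-C10 at 1.60 Å.

For the progress of the bonds, charges are IAO charges and bond orders are Wiberg bond orders in the IAO basis, at B3LYP-D3(BJ)/def2-SVP. C5-C9 has covered 54% of the way to its product bond order at the transition state. In the same structure, C1-C10 has covered 29% of the way to its product bond order. The two forming bonds have made 42% of their change in bond order on average. The blind forecast that the transition state would be central holds: the saddle point is central. In the ring, the saddle point carries N3-N6 with a bond order of 1.64 at the transition state and N8-C7 with a bond order of 1.63. At the alkene, it carries C10-C9 with a bond order of 1.36. Along the path the bonds change in one stage, with a synchronicity of 0.70 at the transition state. Along the path C5-C9 changes before C1-C10.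

The cost of the step comes next. For the energies, the level is ωB97M-V/def2-TZVP//B3LYP-D3(BJ)/def2-SVP in the gas phase and the energies are given in electronic energy, unless something else is named; a barrier is counted from the complex of the two partners. On reshaping the partners, the electronic distortion energy of partner B at B3LYP-D3(BJ)/def2-SVP in the gas phase, 13.1 kcal/mol, is smaller than that of partner A, 23.1 kcal/mol. The distorted partners then meet with an electronic interaction energy of -20.0 kcal/mol between the two distorted partners at the transition state at B3LYP-D3(BJ)/def2-SVP in the gas phase. The step as a whole comes with a reaction energy in electronic energy between the minima at the two ends of the path at ωB97M-V/def2-TZVP//B3LYP-D3(BJ)/def2-SVP in the gas phase that comes to -7.2 kcal/mol. Now the height of the climb. On the geometries optimised at B3LYP-D3(BJ)/def2-SVP, the saddle point's and those of the minima on both sides, the barrier in electronic energy above the complex of the two partners in the gas phase comes to 24.0 kcal/mol at B3LYP-D3(BJ)/def2-SVP, 25.2 kcal/mol at M06-2X/def2-TZVP, 21.1 kcal/mol at PBE0-D3(BJ)/def2-TZVP, 26.9 kcal/mol at ωB97X-D/6-311+G(d,p) and 26.2 kcal/mol at ωB97M-V/def2-TZVP. The blind forecast of 30.0 kcal/mol for the barrier in electronic energy above the complex of the two partners at ωB97M-V/def2-TZVP//B3LYP-D3(BJ)/def2-SVP in the gas phase was 3.8 kcal/mol too high.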